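At the reactant end of the path, before any bond has started to change, two molecules are present, each with all its bonds as drawn: `Fc1ccc([C:9]#[N+:3][CH2-:8])cc1` and `C[C:6]#[C:2]c1ccoc1`. The change that runs from them to the product is `Fc1ccc([C:9]#[N+:3][CH2-:8])cc1.C[C:6]#[C:2]c1ccoc1>>C[C:6]1=[C:2](c2ccoc2)[C:9](c2ccc(F)cc2)=[N:3][CH2:8]1`. As drawn, from left to right, this step is a 1,3-dipolar cycloaddition of a nitrile ylide to an alkyne.

The nitrile ylide is a chain of three heavy atoms, C9, N3 and C8, with an aryl group at one end. C9 and N3 are joined by a triple bond as drawn, and N3 carries the formal positive charge. The methylene carbon C8, with its two hydrogens, carries the formal negative charge. C9 bears a phenyl ring with a fluorine atom para to the point of attachment, while C8 bears nothing beyond its hydrogens and N3.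

The alkyne holds its triple bond between C2 and C6, and neither of these carbons bears hydrogen. C6 bears a methyl group. C2 bears a furan ring, attached through a ring carbon that is not adjacent to the ring oxygen. Each partner thus has two unlike ends, and the drawn product states which end meets which.

C9-C2 forms, joining the aryl-bearing carbon to the furan-bearing carbon. C8-C6 forms, joining the methylene carbon to the methyl-bearing carbon. Both new bonds are drawn as single bonds. C2-C6 drops to a double bond, and C9 and N3 are joined by a double bond in the product. N3 and C8 are joined by a single bond as drawn on both sides of the reaction. The formal charges of the ylide are gone from the product, and every heavy atom of both partners is retained in it.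

The new ring of the product has five members, four carbons and one nitrogen. Around it the sequence runs from N3 to C9 with its fluorophenyl group, to C2 with its furan ring, to C6 with its methyl group, to C8 with its two hydrogens, and back to N3.

A path joins these two ends of the reaction. How far have C9-C2 and C8-C6 come at its saddle point?

Counted from the complex of the two partners, the energies are electronic, at B3LYP-D3(BJ)/def2-SVP in the gas phase; how far a bond has come is measured by the share made of its change in Wiberg bond order from end to end of the path. The barrier comes to 16.0 kcal/mol, the reaction energy to -80.4 kcal/mol. The saddle point in numbers: C9-C2 2.50 Å (bond order 0.18) and C8-C6 2.42 Å (bond order 0.22). There the two forming bonds have come 20% of their way on the mean; in its class, 69 steps computed alike, the median is 17% and eight of ten lie between 15% and 20%: this step lies at the upper edge of that span, within a point of its end. Halved at the median of their reaction energies, -89.7 kcal/mol, these steps show a median of 16% at the saddle points of the more downhill half and of 19% in the other half: in this class the bonds have come less far at the saddle points of the more downhill steps; this step is of the less downhill half. Its class beside two others computed alike, in the order of their median reaction energies; each gives that median and the median of how far the bonds have come at the saddle points: this step's class, 69 steps: -89.7 kcal/mol, 17%; a [3,3]-sigmatropic rearrangement of an allylic cyanate or thiocyanate to an isocyanate or isothiocyanate, 165 steps: -29.7 kcal/mol, 38%; an uncatalysed transfer of two hydrogens from an alcohol to an imine, 76 steps: +3.8 kcal/mol, 52%. On a next step of this step's class allow for 3 points to either side of the class's median: eight of ten or more of its steps lie within that; less far the more downhill that next step is.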